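`[O-:13][NH+:4]=[CH2:2].C=[CH2:6]>>C=[CH:6][O:13][NH:4][CH3:2]` is the first reaction of this discussion, and `C[C:9](C)=[CH2:7].N=[C:1]=[O:11]>>[H]/N=[C:1]1/[O:11][C:9](C)(C)[CH2:7]1` is the second. Each drawing carries labels on the atoms that take part, and those labels name the atoms from here on.

Two molecules go into the first reaction, `[O-:13][NH+:4]=[CH2:2]` and `C=[CH2:6]`. The charged one is the parent nitrone: a methylene carbon, C2, joined by a double bond to a nitrogen, N4, that carries one hydrogen and a formal positive charge, and an oxygen, O13, bonded to that same nitrogen and carrying a formal negative charge. The whole molecule is neutral, with its two charges on neighbouring atoms. The other molecule is ethene: two carbons joined by a double bond, with two hydrogens on each. C6 is one of those carbons and H6 is one of the hydrogens on it; the other carbon and its two hydrogens carry no labels. The product, `C=[CH:6][O:13][NH:4][CH3:2]`, is a single open chain, and reading it against the reactants gives the list of changes. Two bonds form. C6-O13 joins the nitrone oxygen to the alkene carbon, and C2-H6 places on the methylene carbon the hydrogen that sat on C6. One bond breaks, C6-H6. C2-N4 drops to a single bond. The result at C2 is a methyl group on N4. N4 keeps its hydrogen, O13 now stands between N4 and C6, and neither atom carries a formal charge in the product. The double bond of ethene is still drawn at the end: the partner has gone in as ethene and comes out as a vinyl group on oxygen. At the transition state the reacting atoms form a ring of five atoms, C2, N4, O13, C6 and H6, and H6 is itself a member of that ring.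

Each barrier is counted from the separated molecules; all stand at ωB97M-V/def2-TZVP on geometries from B3LYP-D3(BJ)/def2-SVP in the gas phase. A frequency calculation at B3LYP-D3(BJ)/def2-SVP gives the zero-point and thermal terms; the temperature is 298.15 K. The barrier of the first reaction, kind by kind, in kcal/mol: 48.9 (electronic energy), 48.3 (with zero-point energy), 47.2 (enthalpy), 58.6 (free energy, harmonic, 1 atm), 56.7 (free energy, low modes after Grimme, 1 M).

Two other molecules go into the second reaction, `C[C:9](C)=[CH2:7]` and `N=[C:1]=[O:11]`. The alkene is isobutene: C9 bears two methyl groups, C7 is a methylene end, and a double bond joins the two. Its partner is isocyanic acid, drawn with a carbon, C1, that holds two double bonds, one to the oxygen O11 and one to a nitrogen bearing a single hydrogen; that nitrogen has no label. Neither molecule carries a formal charge. The product, `[H]/N=[C:1]1\[CH2:7][C:9](C)(C)[O:11]1`, is a ring of four atoms, reading round C1, O11, C9 and C7. Two bonds form to close it, C7-C1 and C9-O11. C9-C7 drops to a single bond, and C1-O11 drops to a single bond as well. Nothing in the drawing is marked as broken outright: each pair of atoms bonded at the start is still bonded at the end. The two methyl groups stay on C9, and C7 stays a methylene group, now between C9 and C1. The carbon-nitrogen double bond is still drawn at C1, standing outside the ring, with its hydrogen on the nitrogen. Every hydrogen of the product sits on the atom that carried it at the start. At the transition state the reacting atoms form a ring of four atoms, C7, C1, O11 and C9.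

For the second reaction, in kcal/mol: 45.7 in electronic energy, 46.8 with zero-point energy, 46.0 as an enthalpy, 57.6 as a free energy (harmonic, 1 atm), 56.0 as a free energy (low modes after Grimme, 1 M). From 1 atm to 1 M both free-energy barriers fall by 1.9 kcal/mol at 298.15 K (RT ln 24.46): in each reaction two molecules become one saddle point. What is left of the last step once the standard state is set aside, about 0.0 in the first reaction and about +0.4 kcal/mol in the second, is the low modes' treatment after Grimme.

Laid side by side, the two drawings share an outline. In each, two molecules meet, two bonds form, and one of those two joins an oxygen to a carbon. In the reaction of the nitrone that bond is C6-O13. In the reaction of isobutene it is C9-O11. The other new bond is of a different kind in each. It joins a carbon to a hydrogen on the nitrone side and a carbon to a carbon on the isobutene side. Of the five atoms in the ring at the nitrone transition state, the nitrone brings three and ethene two; of the four in the isobutene transition state, isobutene and isocyanic acid bring two each. The products part as well: one is an open chain with an alkene still in it, the other a closed ring with an imine on it. The molecules differ in their atoms and groups: five heavy atoms go into the first reaction and seven into the second, formal charges appear in the nitrone alone, and methyl groups are present in isobutene from the start. Nitrogen bears a hydrogen in both reactions, and that hydrogen stays in place each time.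

Along the bonds that change in the two drawings, one or more of the bonds that form or break in the first reaction end at a hydrogen atom, in the second reaction none does; both start from two molecules and end as one; the two are paired because their electronic barriers lie within 5.0 kcal/mol, their heavy atoms within three, they share no molecule and are not of one class. In electronic energy the first reaction's barrier is the higher by 3.2 kcal/mol; in free energy (low modes after Grimme, 1 M) the two lie within 1.0 kcal/mol of each other: the gap has closed to within that mark. Zero-point energy changes the first reaction's barrier less the second's by -1.7, the step to enthalpy by -0.3, the step to free energy by -0.2 and the last step by -0.3 kcal/mol: -2.5 kcal/mol in all, from +3.2 kcal/mol in electronic energy to +0.7 kcal/mol in free energy (low modes after Grimme, 1 M); a plus raises the first reaction's barrier against the second's. Of the four steps zero-point energy moves the gap most; among pairs of this kind (a hydrogen at the changing bonds in one reaction alone; both from two molecules to one) drawn as this one is, computed alike, in which one step leads at all, it is that step in 57 of every 100. Adding zero-point energy moves the first reaction's barrier by -0.6 and the second reaction's by +1.1 kcal/mol: the first reaction's step is the lower by 1.7 kcal/mol.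

In the ethene molecule as drawn, C6-H6 joins the alkene carbon C6 to one of the two hydrogens it carries. Above 2,500 cm-1 the first reaction has seven modes in the two separate molecules and six at the saddle point, the second nine and nine; in both the first count equals the number of bonds to hydrogen atoms; the first reaction has one such mode fewer at its saddle point and one bond to hydrogen that breaks, C6-H6; the second reaction has none fewer and none that breaks. Across both drawings, of the two zero-point steps the modes above 2,500 cm-1 give -4.6 in the first reaction and 0.0 kcal/mol in the second, 4.6 kcal/mol apart, the lower in the first reaction; all other modes together give +4.0 in the first and +1.1 kcal/mol in the second. Back at the nitrone and ethene beside isobutene and isocyanic acid, in this pair, as in 67 of 100 of its kind, the lower zero-point step is that of the reaction with a hydrogen among the atoms whose bonds form or break; here every pair of the kind is counted, whichever step leads, and only the two zero-point steps are compared. The modes above 2,500 cm-1 are the stretches of the bonds to hydrogen; in the first reaction the hydrogen whose bond breaks has no such stretch at the saddle point, and that stretch's zero-point energy comes off the barrier; all other modes together take back 2.9 kcal/mol of the 4.6 kcal/mol that the modes above 2,500 cm-1 put between the two zero-point steps.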